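I start with what is drawn. The reactant is `Clc1cccc(/[CH:6]=[CH:4]/[CH2:5][O:9][C:2]#[N:3])c1`. A benzene ring with a chlorine in the meta position is bonded to C6. C6 and C4 share a double bond. C4 is bonded to the methylene carbon C5. C5 carries the oxygen O9, and O9 carries the cyano carbon C2 with its nitrogen N3. I have an allyl chain with an aryl group at one end and a cyanate group at the other.

Now the product, `Clc1cccc([C@@H:6]([N:3]=[C:2]=[O:9])[CH:4]=[CH2:5])c1`. N3 sits on C6. O9 has left C5. I go through the bonds one by one. N3-C6 forms. O9-C5 breaks. C5-C4 rises to a double bond. C4-C6 drops to a single bond. C2-O9 rises to a double bond. The triple bond N3-C2 is drawn as a double bond in the product. C6 now bears four different groups and is a stereocentre. C5 is the end of a vinyl group.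

I count the reacting atoms: N3, C2, O9, C5, C4, C6. At the saddle point they form a ring of six atoms. The whole change happens in this one step.

What is open? How high is the barrier? What does each level give for it? What does each level give for the reaction energy?

The geometries of the saddle point and of the minima on both sides were optimised at B3LYP-D3(BJ)/def2-SVP. Every other level is a single point on those geometries. I fix the convention: unless something else is named, an energy here is an electronic energy at B3LYP-D3(BJ)/def2-SVP in the gas phase, and a barrier is counted from the reactant at its lowest located minimum.

I begin with the geometry's own level, where the step has a barrier in electronic energy above the reactant at its lowest located minimum at B3LYP-D3(BJ)/def2-SVP in the gas phase that comes to 13.3 kcal/mol. I change the functional and keep the basis set, and the calculation finds a barrier in electronic energy above the reactant at its lowest located minimum at PBE0-D3(BJ)/def2-SVP//B3LYP-D3(BJ)/def2-SVP in the gas phase that comes to 17.1 kcal/mol. With the triple-zeta basis I get a barrier in electronic energy above the reactant at its lowest located minimum at PBE0-D3(BJ)/def2-TZVP//B3LYP-D3(BJ)/def2-SVP in the gas phase that comes to 14.9 kcal/mol. The last level in my order yields a barrier in electronic energy above the reactant at its lowest located minimum at ωB97M-V/def2-TZVP//B3LYP-D3(BJ)/def2-SVP in the gas phase that comes to 18.3 kcal/mol.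

Now the reaction energies, same order. The geometry's own level has a -26.0 kcal/mol reaction energy in electronic energy between the separate, relaxed molecules of the two sides at B3LYP-D3(BJ)/def2-SVP in the gas phase. Next comes a -28.2 kcal/mol reaction energy in electronic energy between the separate, relaxed molecules of the two sides at PBE0-D3(BJ)/def2-SVP//B3LYP-D3(BJ)/def2-SVP in the gas phase. Then comes a -25.5 kcal/mol reaction energy in electronic energy between the separate, relaxed molecules of the two sides at PBE0-D3(BJ)/def2-TZVP//B3LYP-D3(BJ)/def2-SVP in the gas phase. The fourth entry is a -23.7 kcal/mol reaction energy in electronic energy between the separate, relaxed molecules of the two sides at ωB97M-V/def2-TZVP//B3LYP-D3(BJ)/def2-SVP in the gas phase.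

Now the shifts of the barrier against the geometry's own level, again in my order. In electronic energy in the gas phase, the change from B3LYP-D3(BJ)/def2-SVP to PBE0-D3(BJ)/def2-SVP//B3LYP-D3(BJ)/def2-SVP raises the barrier, counted from the reactant at its lowest located minimum, by 3.8 kcal/mol. In electronic energy in the gas phase, the change from B3LYP-D3(BJ)/def2-SVP to PBE0-D3(BJ)/def2-TZVP//B3LYP-D3(BJ)/def2-SVP raises the barrier, counted from the reactant at its lowest located minimum, by 1.6 kcal/mol. In electronic energy in the gas phase, the change from B3LYP-D3(BJ)/def2-SVP to ωB97M-V/def2-TZVP//B3LYP-D3(BJ)/def2-SVP raises the barrier, counted from the reactant at its lowest located minimum, by 5.0 kcal/mol.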